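In `C[O:2][C:7]Cl.Clc1cccc([SiH3:8])c1>>C[O:2][C@@H:7](Cl)[SiH2:8]c1cccc(Cl)c1`, C7-Si8 and C7-H8 form and Si8-H8 breaks. Two new bonds meet at C7, the carbon that holds chlorine and the methoxy group, and the hydrogen H8 moves there from silicon. The second reaction, `C[O:2][C:7]Cl.CC(=O)OC[SiH3:8]>>CC(=O)OC[SiH2:8][C@@H:7](Cl)[O:2]C`, makes and breaks the same three bonds. The one difference is the group on Si8: the 3-chlorophenyl member has a chlorinated benzene ring there, and the acetoxymethyl member has a methylene carbon that carries an ester oxygen. That group sits directly on Si8, an atom at which one bond forms and another breaks.

What has to be known? Does a change on the reacting silicon move the barrier at all? And how far has each bond come at each transition state?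

Energies need a convention: unless the sentence names something else, read every energy as electronic energy at ωB97M-V/def2-TZVP on geometries from B3LYP-D3(BJ)/def2-SVP in the gas phase and every barrier as measured from the complex of the two partners. For the barrier itself, the calculation has it that from the 3-chlorophenyl member to the acetoxymethyl member the barrier in electronic energy above the complex of the two partners at ωB97M-V/def2-TZVP//B3LYP-D3(BJ)/def2-SVP in the gas phase goes down by 1.6 kcal/mol, from 27.5 kcal/mol to 25.9 kcal/mol.

A barrier leaves the structures unseen, so the saddle points come next. By bond order is meant the Wiberg bond order in the IAO basis, at B3LYP-D3(BJ)/def2-SVP. Si8 carries the change, and the bond to ask about is Si8-H8. How long is it, and how long are the two bonds to C7? The optimised structure of one member has C7-Si8 at 2.82 Å and C7-H8 at 1.21 Å and Si8-H8 at 1.90 Å at the transition state of the 3-chlorophenyl member. The other has C7-Si8 at 2.84 Å and C7-H8 at 1.20 Å and Si8-H8 at 1.93 Å at the transition state of the acetoxymethyl member. Set side by side, the two members are about the same in the C7-Si8 distance, the C7-H8 distance, the mean share of their change in bond order that the three forming and breaking bonds have made and the synchronicity, all at the transition state.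

Within a single member, which bond has come furthest? Si8-H8 and C7-H8 are about equally far along at the transition state of the 3-chlorophenyl member, and at the transition state of the 3-chlorophenyl member, Si8-H8 is further along than C7-Si8. In the same structure, at the transition state of the 3-chlorophenyl member, C7-Si8 is less advanced than C7-H8. For the second structure the calculation settles one pair: Si8-H8 and C7-H8 are about equally far along at the transition state of the acetoxymethyl member.

Where on the path do these saddle points stand? The transition state is late in both members. And where does the step end? The reaction energy in electronic energy between the minima at the two ends of the path at ωB97M-V/def2-TZVP//B3LYP-D3(BJ)/def2-SVP in the gas phase for the 3-chlorophenyl member, -52.8 kcal/mol, and that for the acetoxymethyl member, -53.7 kcal/mol, are about the same.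

One check remains: how far does the barrier depend on the method? The calculation behind the geometries brings a 19.8 kcal/mol barrier in electronic energy above the complex of the two partners at B3LYP-D3(BJ)/def2-SVP in the gas phase for the 3-chlorophenyl member, and beside it stands a 17.9 kcal/mol barrier in electronic energy above the complex of the two partners at B3LYP-D3(BJ)/def2-SVP in the gas phase for the acetoxymethyl member.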